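`CN(C)C(=O)c1ccc[n:4]c1.C[CH2:8][Br:6]`

Take the drawing and look at what surrounds the reacting atoms. N4 is the nitrogen of a six-membered ring, and it carries no substituent. Its two ring neighbours are carbons, and the dimethylamide group sits on a ring carbon with one ring carbon between it and N4. What about the other molecule? C8 is a methylene carbon bonded to a methyl group and to Br6.

Here is the step as drawn: `CN(C)C(=O)c1ccc[n:4]c1.C[CH2:8][Br:6]>>CN(C)C(=O)c1ccc[n+:4]([CH2:8]C)c1.[Br-:6]`. The step drawn here, read from left to right, is a Menshutkin-type alkylation of an azine at nitrogen by an alkyl halide. Read the two sides and you see that the N4-C8 bond forms and the C8-Br6 bond breaks. Two neutral molecules stand on the left, and a cation and a bromide anion stand on the right.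

What would you expect from these structures alone? The forecaster reasoned that the amide would draw electron density from N4 and leave a slightly weaker nucleophile. It reasoned that the methyl group on C8 would raise the barrier by a small amount too. The forecaster expected bromide to leave easily, with its charge well solvated by the polar medium. For the reaction energy, the forecaster thought that the strong new nitrogen-carbon bond and the solvated ions would pull the energy down, but that the cost of separating charge would keep the descent shallow. The forecaster judged that the amide would make the cationic product somewhat less favourable as well.

How high is the saddle point, then? The level is ωB97M-V/def2-TZVP//B3LYP-D3(BJ)/ma-def2-SVP (with p functions on hydrogen) in a conductor-like polarizable continuum model of acetonitrile and the energies are given in electronic energy, unless something else is named; a barrier is counted from the separated molecules; the geometries were optimised in that medium too. The calculation gives a barrier in electronic energy above the separated molecules at ωB97M-V/def2-TZVP//B3LYP-D3(BJ)/ma-def2-SVP (with p functions on hydrogen) in a conductor-like polarizable continuum model of acetonitrile that comes to 17.5 kcal/mol. The blind forecast of 23.0 kcal/mol for the barrier in electronic energy above the separated molecules at ωB97M-V/def2-TZVP//B3LYP-D3(BJ)/ma-def2-SVP (with p functions on hydrogen) in a conductor-like polarizable continuum model of acetonitrile lies 5.5 kcal/mol over the calculated value.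

That is the bare electronic figure, so what happens as you move through the other kinds of energy? Start with the zero-point energy. Going from electronic energy to electronic energy with zero-point energy at B3LYP-D3(BJ)/ma-def2-SVP (with p functions on hydrogen) in a conductor-like polarizable continuum model of acetonitrile moves the barrier, counted from the separated molecules, by 0.0 kcal/mol, which counts as about the same. Enthalpy comes next, with a barrier in enthalpy above the separated molecules at ωB97M-V/def2-TZVP//B3LYP-D3(BJ)/ma-def2-SVP (with p functions on hydrogen) in a conductor-like polarizable continuum model of acetonitrile that comes to 18.0 kcal/mol. Turn to free energy and you meet a barrier in free energy (harmonic, 1 atm) above the separated molecules at ωB97M-V/def2-TZVP//B3LYP-D3(BJ)/ma-def2-SVP (with p functions on hydrogen) in a conductor-like polarizable continuum model of acetonitrile that comes to 26.4 kcal/mol. Treat the low modes after Grimme and the figure becomes a barrier in free energy (low modes after Grimme, 1 atm) above the separated molecules at ωB97M-V/def2-TZVP//B3LYP-D3(BJ)/ma-def2-SVP (with p functions on hydrogen) in a conductor-like polarizable continuum model of acetonitrile that comes to 28.8 kcal/mol.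

What is a standard state? It is the reference concentration at which every dissolved species is taken to stand when its free energy is quoted. Move to the molar reference and the harmonic treatment gives a barrier in free energy (harmonic, 1 M) above the separated molecules at ωB97M-V/def2-TZVP//B3LYP-D3(BJ)/ma-def2-SVP (with p functions on hydrogen) in a conductor-like polarizable continuum model of acetonitrile that comes to 24.5 kcal/mol. The Grimme treatment of the low modes on that reference gives a barrier in free energy (low modes after Grimme, 1 M) above the separated molecules at ωB97M-V/def2-TZVP//B3LYP-D3(BJ)/ma-def2-SVP (with p functions on hydrogen) in a conductor-like polarizable continuum model of acetonitrile that comes to 26.9 kcal/mol.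

Where does the step lead? The path closes with a reaction energy of -19.7 kcal/mol in electronic energy between the minima at the two ends of the path at ωB97M-V/def2-TZVP//B3LYP-D3(BJ)/ma-def2-SVP (with p functions on hydrogen) in a conductor-like polarizable continuum model of acetonitrile. The same two minima show a reaction energy of -23.1 kcal/mol in electronic energy between the minima at the two ends of the path at B3LYP-D3(BJ)/ma-def2-SVP (with p functions on hydrogen) in a conductor-like polarizable continuum model of acetonitrile. The separated molecules show a reaction energy of -16.5 kcal/mol in electronic energy between the separate, relaxed molecules of the two sides at ωB97M-V/def2-TZVP//B3LYP-D3(BJ)/ma-def2-SVP (with p functions on hydrogen) in a conductor-like polarizable continuum model of acetonitrile. The blind forecast of -7.0 kcal/mol for the reaction energy in electronic energy between the separate, relaxed molecules of the two sides at ωB97M-V/def2-TZVP//B3LYP-D3(BJ)/ma-def2-SVP (with p functions on hydrogen) in a conductor-like polarizable continuum model of acetonitrile lies 9.5 kcal/mol over the calculated value.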